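Problem. An allenyl imidate rearranges to a conjugated aldehyde: `[H]/N=[C:3](/C)[O:8][CH:4]=[C:2]=C>>[H]/N=[C:3](/C)[C:2](=C)[CH:4]=[O:8]`. How high is the barrier of this step, and what is its reaction energy? On the convention of the answer: barriers are counted from the reactant as the data set optimised it on its own; unless something else is named they are given in electronic energy, in the gas phase, at B3LYP-D3/TZVP. The RGD1 data set reports no path followed from this saddle point at a DFT level; it assigned the saddle point to this reaction with a trained classifier; the energies, at B3LYP-D3/TZVP, are the set's own, and the bond orders and charges are ours, at B3LYP-D3(BJ)/def2-SVP on the set's geometries. The data set lists this step in the opposite direction: the side told here as the reactant is the one that it lists as the product, and the barrier told here is counted from the data set's own energies of the saddle point and of that side.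

Solution. The drawn structures come before any number. In the reactant `[H]/N=[C:3](/C)[O:8][CH:4]=[C:2]=C` the carbon C3 carries a methyl group, a double bond to the nitrogen and a single bond to the oxygen O8. The oxygen is also bonded to C4, and C4 is one end of an allene whose middle carbon is C2. In the product `[H]/N=[C:3](/C)[C:2](=C)[CH:4]=[O:8]` C3 keeps its methyl group and its nitrogen. It is bonded to C2 there, and O8 has become the oxygen of an aldehyde on C4.

That gives the list of changes. C3-O8 breaks. C3-C2 forms. C2-C4 drops to a single bond, and C4-O8 rises to a double bond. The four atoms C3, O8, C4 and C2 make up a ring of four at the saddle point, so the whole group on C3 is handed from oxygen to carbon within one small ring.

What would one expect of such a saddle point from the structures alone? The forecaster reasoned that a shift of this kind has no good orbital arrangement when the shifting group is a plain alkyl group. It argued that the nitrogen on C3 could steady positive character at that carbon, and that the middle carbon of the allene should take up an electrophile readily. The forecaster pictured a saddle point with strong separation of charge, and it thought that this should ease the climb. It also expected the four-membered ring to stay costly. The forecaster concluded that the carbon-oxygen bond should be much stretched there, and that the new carbon-carbon bond should still be long.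

Now the geometry. For the small ring the calculation gives C3-O8 at 1.83 Å and C3-C2 at 2.10 Å at the transition state. On the breaking bond: the forecast of 1.95 Å for C3-O8 is 0.12 Å longer than the calculated value and counts as a hit. On the forming bond: the forecast of 2.15 Å for C3-C2 is 0.05 Å longer than the calculated value and counts as a hit.

Distances alone do not tell how much bonding is left, so bond orders are the next thing to ask for. A word on terms: by bond order is meant the Wiberg bond order in the IAO basis, by charge the IAO charge, at B3LYP-D3(BJ)/def2-SVP on the data set's geometries. The calculation gives a C3-O8 bond order of 0.45 at the transition state and a C3-C2 bond order of 0.35. On how far each has come: C3-O8 has made 57% of its change in bond order, and C3-C2 has made 35% of its change in bond order. For the pair as a whole, the two forming and breaking bonds have made 46% of their change in bond order on average, and the saddle point is central. The two bonds of the ring that only change their order show a C2-C4 bond order of 1.43 at the transition state and a C4-O8 bond order of 1.41.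

How is the charge spread over the ring? The calculation finds a charge of 0.32 e on C3, a charge of -0.19 e on C2 and a charge of -0.38 e on O8.

The question of height comes next. For this step the calculation gives a barrier in electronic energy at B3LYP-D3/TZVP in the gas phase (above the reactant as the data set optimised it on its own) that comes to 47.9 kcal/mol. On the barrier: the blind forecast of 38.0 kcal/mol for the barrier in electronic energy at B3LYP-D3/TZVP in the gas phase (above the reactant as the data set optimised it on its own) lies 9.9 kcal/mol under the calculated value.

Last comes the balance between the two sides. The calculation gives a -22.3 kcal/mol reaction energy in electronic energy at B3LYP-D3/TZVP in the gas phase (between the molecules of the two sides, each as the data set optimised it on its own). For the way back it gives a reverse barrier in electronic energy at B3LYP-D3/TZVP in the gas phase (above the product as the data set optimised it on its own) that comes to 70.2 kcal/mol.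

Answer: a barrier of 47.9 kcal/mol in electronic energy at B3LYP-D3/TZVP in the gas phase (above the reactant as the data set optimised it on its own); a reaction energy of -22.3 kcal/mol in electronic energy at B3LYP-D3/TZVP in the gas phase (between the molecules of the two sides, each as the data set optimised it on its own).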